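In `C=[C:4](C)/[C:7](C)=[N:9]\[C:3](C)(C)[CH3:1]` the imine carbon C7 carries a methyl group and the carbon C4, and C4 in turn carries a methyl group and a terminal methylene group. The imine nitrogen N9 is bonded to the quaternary carbon C3 of a tert-butyl group. C1 is one of the three methyl carbons on C3, and H1 is one of its hydrogens. The products are `[CH2:1]=[C:3](C)C`, `C[C:7]#[N:9]` and `C=[CH:4]C`, so the molecule comes apart into three closed-shell fragments. Reading the drawn structures against each other gives the list of changes. C4-H1 forms. C1-H1 breaks, C3-N9 breaks and C7-C4 breaks. C3-C1 rises to a double bond in the alkene that leaves from the tert-butyl end. The carbon-nitrogen bond of the imine ends as the triple bond of the nitrile. The reacting atoms H1, C1, C3, N9, C7 and C4 form a ring of six atoms at the transition state.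

From the structures alone, the forecaster pictured a hydrogen shift of the retro-ene kind with one further bond cleavage added to it. The forecaster reasoned that such hydrogen transfers over a six-membered ring are hard thermal processes, and it reasoned that the weakening of three bonds in one passage should add to the cost. On the sequence, the forecaster thought that the hydrogen transfer and the cleavage at nitrogen belong to the core of the process. It reasoned that the nitrile triple bond would become available only once nitrogen has been freed from C3. The forecaster concluded that C4-H1 would change before C7-C4, so that the path would run in two stages over one barrier. The forecaster judged that one forming bond set against three breaking bonds should put the transition state midway along the path.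

The path is followed here from the reactant end to the product end. One convention comes first: bond orders are Wiberg bond orders in the IAO basis. A second concerns the energies: what follows is electronic energy at B3LYP-D3(BJ)/def2-SVP in the gas phase wherever nothing else is named, with each barrier counted from the minimum at the reactant end of the path. The place to look at the start is the gap between H1 and C4, beside the three bonds that are to break: at 1% of the stretch of the path in which the bonds change the electronic energy at B3LYP-D3(BJ)/def2-SVP in the gas phase is 19.6 kcal/mol above the minimum at the reactant end of the path, with C4-H1 at 1.86 Å (bond order 0.05), C1-H1 at 1.09 Å (0.91), C3-N9 at 1.60 Å (0.92), C7-C4 at 1.60 Å (0.93). The next question is where the top of the path lies. In the calculation, the transition state lies at 51% of the stretch of the path in which the bonds change. On that position, the blind forecast that the transition state would be central holds: judged by how far the bond changes have come, the transition state is central. How far has each bond of the ring come at that point? For the pair at C4, at the transition state, C4-H1 and C7-C4 are about equally far along. Turning to the sequence: the blind forecast that C4-H1 would change before C7-C4 along the path does not hold: along the path C7-C4 and C4-H1 change together. The forecast that the path would run in two stages does not hold: the path runs in one stage. Beyond the top, the thing to look at is H1 on its new carbon and the separation of the three fragments: at 75% of the stretch of the path in which the bonds change the electronic energy at B3LYP-D3(BJ)/def2-SVP in the gas phase is 62.2 kcal/mol above the minimum at the reactant end of the path, with C4-H1 at 1.09 Å (bond order 0.83), C1-H1 at 1.77 Å (0.09), C3-N9 at 2.18 Å (0.13), C7-C4 at 2.26 Å (0.12). What remains is the height of the climb. The path's own top corresponds to a barrier of 76.5 kcal/mol in electronic energy above the minimum at the reactant end of the path at B3LYP-D3(BJ)/def2-SVP in the gas phase. A single-point energy on the same geometries yields a barrier of 84.1 kcal/mol in electronic energy above the minimum at the reactant end of the path at ωB97M-V/def2-TZVP//B3LYP-D3(BJ)/def2-SVP in the gas phase. As for the height, the blind forecast of 50.0 kcal/mol for the barrier in electronic energy above the minimum at the reactant end of the path at B3LYP-D3(BJ)/def2-SVP in the gas phase was 26.5 kcal/mol too low.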